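In `C[N:3]=[C:7]=Nc1ccc([N+](=O)[O-])cc1.[O:8]=[CH:4][OH:6]>>C[NH:3]/[C:7](=N/c1ccc([N+](=O)[O-])cc1)[O:8][CH:4]=[O:6]`, N3-H6 and C7-O8 have to be made and O6-H6 has to be broken. The step drawn here, read from left to right, is an addition of a carboxylic acid to a carbodiimide over a ring of six, giving the O-acylisourea. On the left stand two molecules. The carbodiimide `C[N:3]=[C:7]=Nc1ccc([N+](=O)[O-])cc1` supplies C7, its central carbon, and N3, the nitrogen that bears a methyl group; the other nitrogen bears a phenyl ring with a nitro group para to it. Formic acid `[O:8]=[CH:4][OH:6]` has O8 as its carbonyl oxygen and O6 as its hydroxyl oxygen, with H6 on O6; C4, the carbon between them, carries one hydrogen and no carbon substituent. The bonds in question run through six atoms in turn, N3, C7, O8, C4, O6 and H6, and H6 closes the circuit back to N3. On the right stands one molecule, `C[NH:3]/[C:7](=N/c1ccc([N+](=O)[O-])cc1)[O:8][CH:4]=[O:6]`. The new N3-H6 bond places H6 on N3, and the new C7-O8 bond joins the central carbon of the carbodiimide to the carbonyl oxygen of the acid. O6-H6 is lost. N3-C7 drops to a single bond. O8-C4 also drops to a single bond, and C4-O6 rises to a double bond. The two oxygens of the acid exchange roles: O6, which held H6, is the carbonyl oxygen of the product, and O8 is the bridge between C4 and C7. The drawing of the product fixes the configuration of the double bond at C7. In this class two molecules become one; everything here is at B3LYP-D3(BJ)/def2-SVP in the gas phase, the geometries and harmonic frequencies too; both reaction energies are differences between the separate, relaxed molecules of the two sides, product side less reactant side; each species counts as an ideal gas at 1 atm, 298.15 K; what is called the entropy term is minus the temperature times the change of entropy: plus where entropy is lost, minus where it is gained. This step's reaction energy: -21.4 kcal/mol in electronic energy, -6.0 kcal/mol in free energy; the correction is +15.4 kcal/mol. The entropy term alone comes to +13.3 kcal/mol: the product is one molecule where two moved and turned freely, and that motion is now vibration; the rest of the correction, +2.1 kcal/mol, is zero-point energy and thermal enthalpy. Class aside, over 30,148 computed steps in which two molecules become one, none larger than 28 non-hydrogen atoms, the median correction is +18.1 kcal/mol, four in five from +16.0 kcal/mol to +19.8 kcal/mol; without a class to go by, the rule by the count of molecules gives the estimate: the electronic reaction energy plus 18.1 kcal/mol, with a margin of 2.1 kcal/mol. The margin is too narrow for some kinds of joining, though, whose correction is only about 15 kcal/mol. Narrowed to this class (71 counted steps) the median correction is +15.3 kcal/mol and four in five fall between +14.6 kcal/mol and +16.4 kcal/mol; the step told here stands inside that range. On a further step of the class the estimate of the reaction energy in free energy is its electronic reaction energy plus 15.3 kcal/mol, with a margin of 1.1 kcal/mol (how far that range reaches from its median: at least four in five of the counted steps stay within that margin); the two margins come from how far the corrections scatter; the error of the level itself is in neither. For this step the count of molecules alone leads to -3.3 kcal/mol, the calculation to -6.0 kcal/mol: a gap of 2.7 kcal/mol, outside the count's margin of 2.1 kcal/mol. With the class's median instead, -21.4 kcal/mol plus 15.3 kcal/mol makes -6.1 kcal/mol, 0.1 kcal/mol away from the computed -6.0 kcal/mol, inside the class's margin of 1.1 kcal/mol; the nearer estimate is the class's.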